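A: Take the step `O=[S@@:6]1[O:9][CH2:8][CH:3]=[CH:5][C@H:4]1c1ccc(F)cc1>>O=[S:6]=[O:9].Fc1ccc(/[CH:4]=[CH:5]\[CH:3]=[CH2:8])cc1`. On the left stands a six-membered ring. C4 carries the fluorophenyl group and is bonded to S6, and S6 bears an exocyclic oxygen besides O9. C8 is a methylene end bonded to O9, and C3 and C5 share the ring's double bond.

B: And on the right?

A: Sulfur dioxide and a diene, with the fluorophenyl group still on C4. So C4-S6 breaks and C8-O9 breaks. C5-C3 drops to a single bond, C4-C5 rises to a double bond, C3-C8 rises to a double bond, and O9-S6 rises to a double bond. As drawn, from left to right, this step is a retro-hetero-Diels-Alder loss of sulfur dioxide from a sultine to a diene.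

B: What would one expect of the barrier, going by the structures alone?

A: The forecaster thought the carbon-sulfur bond weak. It reasoned that the fluorophenyl group would conjugate with the emerging C4-C5 double bond. It expected that conjugation to stabilize the transition state and the diene. The forecaster concluded that the ring should be fragile.

B: And the energy of the whole step?

A: The forecaster reasoned that the sigma bonds broken would outweigh the pi bonds formed. It expected the stable sulfur dioxide and the conjugated diene to recover part of that cost. It concluded that the reaction should be uphill in electronic energy.

B: Now to the calculation. What is the reference?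

A: Unless something else is named, an energy here is an electronic energy at ωB97M-V/def2-TZVP on geometries from B3LYP-D3(BJ)/def2-SVP in the gas phase, and a barrier is counted from the reactant at its lowest located minimum. This step's numbers are for its endo transition state. The calculation finds a barrier in electronic energy above the reactant at its lowest located minimum at ωB97M-V/def2-TZVP//B3LYP-D3(BJ)/def2-SVP in the gas phase that comes to 28.7 kcal/mol. The blind forecast of 22.0 kcal/mol for the barrier in electronic energy above the reactant at its lowest located minimum at ωB97M-V/def2-TZVP//B3LYP-D3(BJ)/def2-SVP in the gas phase was 6.7 kcal/mol too low.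

B: That is the bare electronic number. What does zero-point energy do to it?

A: The step then shows a barrier in electronic energy with zero-point energy above the reactant at its lowest located minimum at ωB97M-V/def2-TZVP//B3LYP-D3(BJ)/def2-SVP in the gas phase that comes to 27.0 kcal/mol.

B: What is the next term, exactly?

A: The enthalpy of activation is the difference in enthalpy between the transition state and the reactant, which is the electronic energy plus the zero-point and thermal terms. Enthalpy gives a barrier in enthalpy above the reactant at its lowest located minimum at ωB97M-V/def2-TZVP//B3LYP-D3(BJ)/def2-SVP in the gas phase that comes to 27.1 kcal/mol.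

B: And free energy?

A: Free energy brings a barrier in free energy (harmonic, 1 atm) above the reactant at its lowest located minimum at ωB97M-V/def2-TZVP//B3LYP-D3(BJ)/def2-SVP in the gas phase that comes to 27.2 kcal/mol.

B: With the low modes handled differently?

A: The calculation then has a barrier in free energy (low modes after Grimme, 1 atm) above the reactant at its lowest located minimum at ωB97M-V/def2-TZVP//B3LYP-D3(BJ)/def2-SVP in the gas phase that comes to 26.9 kcal/mol.

B: Last, the standard state.

A: The harmonic treatment yields a barrier in free energy (harmonic, 1 M) above the reactant at its lowest located minimum at ωB97M-V/def2-TZVP//B3LYP-D3(BJ)/def2-SVP in the gas phase that comes to 27.2 kcal/mol. The other treatment of low modes yields a barrier in free energy (low modes after Grimme, 1 M) above the reactant at its lowest located minimum at ωB97M-V/def2-TZVP//B3LYP-D3(BJ)/def2-SVP in the gas phase that comes to 26.9 kcal/mol.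

B: Where does the step lead?

A: The path shows a reaction energy in electronic energy between the minima at the two ends of the path at B3LYP-D3(BJ)/def2-SVP in the gas phase that comes to 9.4 kcal/mol. The step has a reaction energy in electronic energy between the minima at the two ends of the path at ωB97M-V/def2-TZVP//B3LYP-D3(BJ)/def2-SVP in the gas phase that comes to 7.5 kcal/mol. It also yields a reaction energy in electronic energy between the separate, relaxed molecules of the two sides at ωB97M-V/def2-TZVP//B3LYP-D3(BJ)/def2-SVP in the gas phase that comes to 8.6 kcal/mol. The blind forecast of 7.0 kcal/mol for the reaction energy in electronic energy between the separate, relaxed molecules of the two sides at ωB97M-V/def2-TZVP//B3LYP-D3(BJ)/def2-SVP in the gas phase was 1.6 kcal/mol too low, which counts as a hit.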